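On the left side of `CS[C:7]([O:6][CH2:1][C:9](c1ncco1)=[CH2:5])=[S:8]>>CS[C:7](=[O:6])[S:8][CH2:5][C:9](c1ncco1)=[CH2:1]`, the carbon C7 bears three groups: a methylsulfanyl group, the doubly bonded sulfur S8 and the singly bonded oxygen O6. O6 is joined to the methylene carbon C1, and C1 to C9. C9 is an alkene carbon: it carries an oxazole ring, attached through the ring carbon that lies between the ring nitrogen and the ring oxygen, and it is doubly bonded to the terminal methylene carbon C5.

As drawn, from left to right, this step is a concerted [3,3] rearrangement of an O-allylic thiono compound to the S-allylic thiolo compound.

The step breaks O6-C1 and forms S8-C5. In the product C7 is a carbonyl carbon: C7-O6 rises to a double bond, and S8-C7 drops to a single bond. C5 is a methylene carbon bound to S8: C9-C5 drops to a single bond. C1-C9 rises to a double bond, which leaves C1 as the terminal methylene carbon. In the calculation, the reacting atoms at the saddle point form a ring of six atoms in a chair shape.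

On geometries from B3LYP-D3(BJ)/def2-SVP throughout: electronic energies in the gas phase, with barriers from the reactant at its lowest located minimum. 27.9 kcal/mol at B3LYP/def2-SVP, 25.2 kcal/mol at B3LYP-D3(BJ)/def2-SVP: this step's barrier moves by -2.7 kcal/mol between the two. That move has a median of -2.2 kcal/mol in its class (201 steps computed alike) and runs from -3.5 kcal/mol to -1.0 kcal/mol in eight of ten: this step lies inside that span. What carries over to a next step computed alike is the barrier at B3LYP/def2-SVP plus the class's median, with an allowance of 1.3 kcal/mol, as an estimate of the barrier at B3LYP-D3(BJ)/def2-SVP: in the class itself that held for eight of ten or more of the steps. With nothing added this step's barrier at B3LYP/def2-SVP lies 2.7 kcal/mol from the one at B3LYP-D3(BJ)/def2-SVP; the class's median brings it to 25.7 kcal/mol, which is 0.5 kcal/mol off: within the allowance. This step belongs to the 201 steps counted.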